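`O[C:7]1([C:6]#[N:8])CC1`

Take two bonds, C7-N8 to be made and C7-C6 to be broken, and look for them in this reaction: `O[C:7]1([C:6]#[N:8])CC1>>O[C:7]1([N+:8]#[C-:6])CC1`. What changes in this step is this: a carbon-nitrogen bond forms and a carbon-carbon bond breaks; the class of this step holds steps that start from one molecule, taken from two public data sets and computed anew, that share one pattern of such changes with it. Membership goes by the changing bonds and by which of them share an atom, not by what else the molecule bears; the largest member has 10 non-hydrogen atoms.

What is the starting molecule? A cyclopropane: a three-membered ring of C7 and two methylene carbons. C7 is the one substituted ring carbon, and it carries a hydroxyl group and a cyano group. The molecule is a cyanohydrin. The cyano group consists of C6 and N8, joined by a triple bond. Through which atom is it attached? Through C6: the reactant has C7-C6 as a single bond, and N8 is terminal, with C6 as its one neighbour. Neither end of the cyano group bears a formal charge as drawn. Which atom do the two changing bonds share? C7: C7-C6 breaks, and C7-N8 forms. What is new in the product? The new C7-N8 bond makes it an isocyanide: C7 bears N8, N8 carries a formal positive charge, and C6 is now the terminal atom, with a formal negative charge.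

The two barriers told here count from the minimum at the reactant end of the path; in this class one molecule passes through the saddle point; all at B3LYP-D3(BJ)/def2-SVP in the gas phase, the geometries and harmonic frequencies too. Vibrations keep half a quantum each even at absolute zero: the zero-point energy; its change on the way to the saddle point goes into the barrier. -1.7 kcal/mol: that is the correction of this step, whose barrier is 58.5 kcal/mol in electronic energy and 56.8 kcal/mol with zero-point energy. Over 250 counted steps of the class: a median correction of -2.1 kcal/mol, -3.1 kcal/mol to -1.7 kcal/mol for four in five; this step's correction lies at the upper end of that range. An estimate for a further step of the class: its electronic barrier with 2.1 kcal/mol taken off, give or take 1.0 kcal/mol; at least four counted steps in five bear that out. 58.5 kcal/mol less 2.1 kcal/mol leaves 56.4 kcal/mol; computed: 56.8 kcal/mol; the gap, 0.4 kcal/mol, lies inside the margin.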